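On seeing `c1ccc([N+:4](=[CH2:5])[O-:8])cc1.C[C:6]([N+](=O)[O-])=[CH2:3]>>C[C@:6]1([N+](=O)[O-])[CH2:5][N:4](c2ccccc2)[O:8][CH2:3]1`, the forecaster thought that the nitro group on C6 would draw electron density out of the double bond and leave C3 as its electrophilic site. As drawn, from left to right, this step is a 1,3-dipolar cycloaddition of a nitrone to an alkene. Partner A is `[CH2:5]=[N+:4]([O-:8])c1ccccc1`, which bears N4, C5 and O8, and partner B is `[CH2:3]=[C:6](C)[N+](=O)[O-]`, which bears C3 and C6. The product drawn, `C[C@@:6]1([N+](=O)[O-])[CH2:3][O:8][N:4](c2ccccc2)[CH2:5]1`, is a five-membered ring of C3, C6, C5, N4 and O8, closed by the new bonds C5-C6 and O8-C3. In that ring C6 carries the methyl and the nitro group, N4 carries the phenyl group, and C5 and C3 are methylene carbons. C5-N4 drops to a single bond, and so does C6-C3.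

To the forecaster, O8 was the more nucleophilic end of the dipole, so O8-C3 should be the more advanced of the two contacts. The forecaster reasoned that C6 would be turning into a quaternary centre with a methyl and a nitro group on it. It expected C5 to have a harder approach to such a carbon, and C5-C6 should therefore stay noticeably the longer of the two. The forecaster assumed that partner B would be electron-poor and partner A fairly electron-rich. It reasoned that this match would ease the climb from the complex. The forecaster also thought that the unsubstituted carbon C5 would remain available for bonding, in spite of some delocalization of the dipole into the phenyl group. Both new bonds should still be well extended relative to their final lengths at the saddle point, and the forecaster pictured the two pi systems as only partly pyramidalized. The forecaster concluded that the transition state would be central.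

The calculation locates a saddle point with a single imaginary frequency of 362i cm-1, and along the path the bonds change in one stage. That structure has a C5-C6 distance of 2.29 Å at the transition state, and the forecast of 2.32 Å for C5-C6 turned out 0.03 Å too long, which counts as a hit. At the oxygen end of the dipole the same structure has an O8-C3 distance of 1.97 Å; the forecast of 2.05 Å for O8-C3 turned out 0.08 Å too long, which counts as a hit. The path ends with a C5-C6 distance of 1.56 Å at the product end of the path and an O8-C3 distance of 1.43 Å. Within the imaginary mode, C5-C6 makes up 60% of the stretching of the two forming bonds in the imaginary mode, and O8-C3 makes up 40% of the stretching of the two forming bonds in the imaginary mode.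

How far have the bonds come at this point? For this question, by bond order is meant the Wiberg bond order in the IAO basis, by charge the IAO charge, at B3LYP-D3(BJ)/def2-SVP. The bond order of C5-C6 at the transition state, 0.30, is smaller than that of O8-C3, 0.42. Within the partners, the saddle point carries a bond order of 1.41 for C5-N4 at the transition state, a bond order of 1.42 for C6-C3 and a bond order of 1.18 for N4-O8. C5-C6 has covered 31% of the way to its product bond order, and O8-C3 has covered 42% of the way to its product bond order. The two forming bonds have made 36% of their change in bond order on average. As for the look of the saddle point as a whole, the blind forecast that the transition state would be central does not hold: the transition state is early. Charge has moved between the two molecules by then: partner A has given up 0.09 e of charge at the transition state, and partner B has taken up 0.09 e of charge at the transition state.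

How high does the saddle point stand, and what does it cost the partners to reach its shape? Unless the sentence names something else, read every energy as electronic energy at ωB97M-V/def2-TZVP on geometries from B3LYP-D3(BJ)/def2-SVP in the gas phase and every barrier as measured from the complex of the two partners. Over the whole step the calculation gives a -31.5 kcal/mol reaction energy at ωB97M-V/def2-TZVP//B3LYP-D3(BJ)/def2-SVP in the gas phase, in electronic energy, between the minima at the two ends of the path. The electronic distortion energy of partner A at B3LYP-D3(BJ)/def2-SVP in the gas phase, 9.1 kcal/mol, is smaller than that of partner B, 10.3 kcal/mol. Once so distorted, the two meet with an electronic interaction energy of -20.1 kcal/mol between the two distorted partners at the transition state at B3LYP-D3(BJ)/def2-SVP in the gas phase. Keeping the structures of the saddle point and of the minima on both sides as B3LYP-D3(BJ)/def2-SVP gave them, the barrier in electronic energy above the complex of the two partners in the gas phase is 8.3 kcal/mol at B3LYP-D3(BJ)/def2-SVP, 7.9 kcal/mol at B3LYP-D3(BJ)/6-31G(d), 10.0 kcal/mol at ωB97X-D/def2-SVP, 13.0 kcal/mol at ωB97X-D/def2-TZVP and 11.7 kcal/mol at ωB97M-V/def2-TZVP. The blind forecast of 13.5 kcal/mol for the barrier in electronic energy above the complex of the two partners at ωB97M-V/def2-TZVP//B3LYP-D3(BJ)/def2-SVP in the gas phase turned out 1.8 kcal/mol too high, which counts as a hit.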